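`C/[C-:2]=[N+:6](\C)[C:1]#N`

Let us start with the bonds. C2-C1 forms, and N6-C1 breaks; that is the whole of what the drawing demands. The reactant is `C/[C-:2]=[N+:6](\C)[C:1]#N`, the product is `C/[C:2]([C:1]#N)=[N:6]\C`.

Read the reactant with me. N6 carries a formal positive charge and three partners: a methyl group, the cyano carbon C1, and C2. C2 carries the formal negative charge and a methyl group of its own. In the product both formal charges are gone, and the cyano group stands on the carbon next door. What has moved, then? The cyano group, from nitrogen to the neighbouring carbon, with C1 as the atom that changes hands.

Which atoms take part at the saddle point? C1, C2 and N6, and they form a ring of three atoms there.

That leaves you with questions the drawing cannot settle. Where on the path does the transition state lie? Do the two bonds change side by side, or one after the other? And how high is the barrier?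

Two conventions before any number. On the bonding side, the bond orders are of Wiberg's kind, in the IAO basis and the charges are IAO charges. On the energy side, unless something else is named, an energy here is an electronic energy at B3LYP-D3(BJ)/def2-SVP in the gas phase, and a barrier is counted from the minimum at the reactant end of the path.

Now walk the path from the reactant end. Keep your eye on C1 and ask how it stands to each of its two partners, the nitrogen it is bound to and the carbon it is heading for. In the calculation, at 1% of the stretch of the path in which the bonds change the electronic energy at B3LYP-D3(BJ)/def2-SVP in the gas phase is 19.1 kcal/mol above the minimum at the reactant end of the path, with C2-C1 at 2.04 Å (bond order 0.11), N6-C1 at 1.37 Å (1.08).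

Where is the top of the path? According to the computed path, the transition state lies at 42% of the stretch of the path in which the bonds change. What does the molecule look like there? Look again at the same two distances around C1: at 42% of the stretch of the path in which the bonds change the electronic energy at B3LYP-D3(BJ)/def2-SVP in the gas phase is 31.1 kcal/mol above the minimum at the reactant end of the path, with C2-C1 at 1.67 Å (bond order 0.58), N6-C1 at 1.43 Å (0.87).

How high is that, stated as a barrier? The path itself has a 31.1 kcal/mol barrier in electronic energy above the minimum at the reactant end of the path at B3LYP-D3(BJ)/def2-SVP in the gas phase. A second energy evaluation on the same geometries yields a 34.8 kcal/mol barrier in electronic energy above the minimum at the reactant end of the path at ωB97M-V/def2-TZVP//B3LYP-D3(BJ)/def2-SVP in the gas phase.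

Go on past the top, toward the product. The thing to watch now is the old link from nitrogen to the cyano carbon, set against the new link to carbon. On this side of the path, at 73% of the stretch of the path in which the bonds change the electronic energy at B3LYP-D3(BJ)/def2-SVP in the gas phase is 22.8 kcal/mol above the minimum at the reactant end of the path, with C2-C1 at 1.47 Å (bond order 0.97), N6-C1 at 1.63 Å (0.47).

You have now seen three places on the path, each with both bonds in view. What remains is the question of sequence, and you can put it sharply: where does each bond reach the midpoint of its own change? For the new bond, C2-C1 is half changed at 38% of the stretch of the path in which the bonds change. For the old one, N6-C1 is half changed at 67% of that stretch. And as for the sequence itself, along the path C2-C1 changes before N6-C1.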